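`O=c1o[cH:7][c:6](C(F)(F)F)[cH:3][cH:2]1.c1coc([C:4]#[CH:1])c1>>O=C1O[C@H:7]2[C:6](C(F)(F)F)=[CH:3][C@@H:2]1[CH:1]=[C:4]2c1ccco1`

`O=c1o[cH:7][c:6](C(F)(F)F)[cH:3][cH:2]1.CC(C)(C)[C:4]#[CH:1]>>CC(C)(C)[C:4]1=[CH:1][C@H:2]2C(=O)O[C@@H:7]1[C:6](C(F)(F)F)=[CH:3]2`

The pair shown is made of two reactions of a single class: from left to right as drawn, a Diels-Alder reaction of a 2-pyrone with an alkyne each time.

A single group changes between the two structures: the 2-furyl member carries a 2-furyl group on C4, the tert-butyl member a tert-butyl group on C4. The left-hand side of each reaction holds two separate molecules. One is the six-membered pyrone ring, common to both members, built from the ring oxygen, the carbonyl carbon, C2, C3, C6 and C7, with a trifluoromethyl group on C6. The other is a terminal alkyne, with C4 triple-bonded to C1, a hydrogen on C1 and the changed group on C4. The right-hand side of each reaction holds one bridged bicyclic molecule. Its bridgeheads are C2 and C7, and three two-atom bridges join them: C3 with C6, C1 with C4, and the carbonyl carbon with the ring oxygen. The right-hand side has two bonds that the left-hand side lacks, C2-C1 and C7-C4, and no bond breaks as drawn. C2-C3 drops to a single bond, and so does C6-C7, while C3-C6 rises to a double bond. C1-C4 is a triple bond on the left-hand side and a double bond on the right-hand side. On both sides the changed group stands directly on C4, an atom whose bonds change. C1 and C7 are the atoms next to C4 on the right-hand side, and C2 stands two bonds from C4, through C1.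

A reaction energy is, for both members, the difference between the separate, relaxed molecules of the two sides, left-hand side subtracted from right-hand side; the reaction energies compared are electronic ones, for the gas phase; reactants and products keep the structures optimised at B3LYP-D3(BJ)/def2-SVP, at whichever level their energy is computed; lower means further towards the negative; at 1.0 kcal/mol or less apart, two reaction energies are too close to call.

At B3LYP-D3(BJ)/def2-SVP, -41.1 kcal/mol is computed as the reaction energy of the 2-furyl member, -40.3 kcal/mol as that of the tert-butyl member; with a difference of 0.8 kcal/mol no lower member is named.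

The 2-furyl member's reaction energy at B3LYP-D3(BJ)/def2-TZVP amounts to -34.0 kcal/mol, the tert-butyl member's to -32.4 kcal/mol, so that the 2-furyl member lies 1.6 kcal/mol lower.

Run the tert-butyl member's reaction forwards and the 2-furyl member's backwards, on paper: the energy of that exchange is the tert-butyl member's reaction energy less the 2-furyl member's.

Between B3LYP-D3(BJ)/def2-SVP and B3LYP-D3(BJ)/def2-TZVP the shifts in reaction energy are +7.1 kcal/mol for the 2-furyl member, +7.9 kcal/mol for the tert-butyl member: the difference goes from +0.8 kcal/mol to +1.6 kcal/mol, a change of 0.8 kcal/mol.

In this class, where 533 pairs of 315 reactions are counted, by size, reaction energies shift by 7.0 kcal/mol in the median and differences change by 0.5 kcal/mol; eight in ten differences change by no more than 1.0 kcal/mol; for the 414 pairs that can be ranked at B3LYP-D3(BJ)/def2-SVP, the ranking at B3LYP-D3(BJ)/def2-TZVP is the same in 377, reversed in none and too close to call in 37; this pair was itself counted.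

If the pair is a new one of this class, the difference at B3LYP-D3(BJ)/def2-SVP serves as the estimate at B3LYP-D3(BJ)/def2-TZVP, to within 1.0 kcal/mol eight times out of ten; the lower member stays the lower in 377 of 414 pairs that can be ranked; for a single reaction energy the median shift is 7.0 kcal/mol, two times the difference's 0.5 kcal/mol or more; whether either level is right in itself, these counts do not say.

This pair: a change of 0.8 kcal/mol in the difference, within the 1.0 kcal/mol that covers eight pairs in ten; at B3LYP-D3(BJ)/def2-SVP no lower member can be named, while at B3LYP-D3(BJ)/def2-TZVP the 2-furyl member lies lower.

How often such an estimate holds was counted on some computed cases of the class; for further cases it may hold less often.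

With the geometries unchanged, a better level, ωB97M-V/def2-TZVP, gives reaction energies of -42.4 kcal/mol for the 2-furyl member and -41.4 kcal/mol for the tert-butyl member.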